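Which bonds have to be made and broken in `[H]/[N:2]=[CH:1]/[C:3](C)(C#C)[C:8](C)=O>>C#C/[C:3](C)=[CH:1]\[NH:2][C:8](C)=O`? N2-C8 has to be made and C8-C3 has to be broken. The steps of its class are taken from two public data sets and computed anew: those in which the same pattern of bonds between the same elements forms, breaks and changes in order.

What is the reactant? It is an open-chain molecule with a carbon-nitrogen double bond between N2 and C1 and a ketone carbonyl group at C8. N2 bears one hydrogen. C1 bears one hydrogen and is joined to C3. As drawn, the hydrogen on N2 and the atom C3 stand on opposite sides of that double bond. C3 is a quaternary carbon with four carbon neighbours: C1, C8, a methyl group and an ethynyl group. C8 belongs to an acetyl group and carries the carbonyl oxygen and a second methyl group.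

How are the reacting atoms linked? As drawn they lie in a row: N2 is joined to C1, C1 to C3 and C3 to C8. N2 and C8 are the two ends of that row, and the new bond joins them. At the saddle point the reacting atoms form a ring of four atoms.

What else has to change? C3-C1 rises to a double bond, and N2-C1 drops to a single bond. The acetyl group leaves C3 whole and arrives on N2, with its oxygen and its methyl group still on C8. The hydrogen on N2 stays there, and the ethynyl group takes no part in the bond changes.

What is new in the product? It is an amide whose nitrogen N2 bears the acetyl group, one hydrogen and C1. C1 now bears one hydrogen and is doubly bonded to C3, which keeps its methyl and ethynyl groups. As drawn, the ethynyl group and N2 stand on the same side of the new double bond.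

Electronic energies in the gas phase, barriers from the minimum at the reactant end of the path; both levels on geometries from B3LYP-D3(BJ)/def2-SVP. This step's barrier is 43.4 kcal/mol at B3LYP/def2-SVP and 43.5 kcal/mol at B3LYP-D3(BJ)/def2-SVP: it moves by +0.1 kcal/mol. In its class, 282 steps computed alike, the same change comes to -0.1 kcal/mol in the median and to between -0.8 kcal/mol and +0.5 kcal/mol in eight of ten: this step lies inside that span. The class's median move, -0.1 kcal/mol, is small: what counts on a next step of this class computed alike is the allowance: the barrier at B3LYP/def2-SVP with the median added came within 0.7 kcal/mol of the barrier at B3LYP-D3(BJ)/def2-SVP in eight of ten or more of these steps. On this step itself 43.4 kcal/mol with the median added gives 43.3 kcal/mol, 0.2 kcal/mol from the 43.5 kcal/mol at B3LYP-D3(BJ)/def2-SVP: within that allowance; without the median added the miss is 0.1 kcal/mol; this step is itself among the 282 steps counted.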